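What can be read off the drawing before any number is asked for? The reactant is `C/[CH:4]=[C:9](/N)N[C:5](O)=[O:8]`. C4 is an alkene carbon that bears a methyl group and one hydrogen. Its partner C9 bears a free amino group and the nitrogen of the carbamic acid unit. That same nitrogen is bonded to C5, which carries a hydroxyl group and the doubly bonded O8. The product is `C[C@@H:4]1[O:8][C@:5]2(O)N[C@@:9]21N`. Two new bonds are needed: C5-C9 forms and C4-O8 forms. The double bond C9-C4 drops to a single bond, and C5-O8 drops to a single bond as well. The four reacting atoms make a ring of four atoms.

What would one expect from this alone? The forecaster reasoned that adding an alkene across a carbonyl group in a small ring should be costly. It reasoned that the two small rings and the lost conjugation of the nitrogen groups would add to the cost, and it expected a very high barrier. The forecaster judged that the transition state would be late, close to the tetrahedral product. On the sequence, the forecaster argued that closing C4-O8 would make a comfortable ring through the nitrogen link, while it thought that closing C5-C9 would make an awkward and much tighter one. It expected C4-O8 to change before C5-C9, and it expected a single transition state on a path in two recognizable stages.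

Each of these claims needs a number, and the numbers need their conventions. For the energies, energies are given in electronic energy at B3LYP-D3(BJ)/def2-SVP in the gas phase, unless something else is named, and a barrier is counted from the minimum at the reactant end of the path. For the bonds, bond orders are Wiberg bond orders in the IAO basis and charges are IAO charges.

Where do the two pairs of atoms stand at the start of the bond changes, and what has been paid there? The calculation gives this answer for the molecule: 4% into the stretch of the path in which the bonds change, the electronic energy at B3LYP-D3(BJ)/def2-SVP in the gas phase stands at 62.7 kcal/mol above the minimum at the reactant end of the path; C5-C9 is 1.95 Å long (bond order 0.08), C4-O8 is 2.27 Å long (0.03).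

Where on this stretch is the top? According to the calculation, the transition state lies at 51% of the stretch of the path in which the bonds change. On the position: the blind forecast that the transition state would be late does not hold: judged by how far the bond changes have come, the transition state is central.

How high is the top? The calculation gives a barrier of 99.1 kcal/mol in electronic energy above the minimum at the reactant end of the path at B3LYP-D3(BJ)/def2-SVP in the gas phase. A second functional on the same geometries gives a barrier of 95.9 kcal/mol in electronic energy above the minimum at the reactant end of the path at ωB97M-V/def2-TZVP//B3LYP-D3(BJ)/def2-SVP in the gas phase. On the height: the blind forecast of 55.0 kcal/mol for the barrier in electronic energy above the minimum at the reactant end of the path at B3LYP-D3(BJ)/def2-SVP in the gas phase lies 44.1 kcal/mol under the calculated value.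

Which of the two new bonds goes when? For the carbon-carbon bond the calculation finds that C5-C9 is half changed at 45% of the stretch of the path in which the bonds change. For the carbon-oxygen bond it finds that C4-O8 is half changed at 56% of that stretch. On the sequence: the blind forecast that C4-O8 would change before C5-C9 along the path has the numbers leaning against it: they put C5-C9 ahead, though not by enough on every measure for a firm call. On the shape of the path: the forecast that the path would run in two stages does not hold: the path runs in one stage.

What remains to be checked is the product side, where both ring bonds and the energy are worth a look: 95% into the stretch of the path in which the bonds change, the electronic energy at B3LYP-D3(BJ)/def2-SVP in the gas phase stands at 80.2 kcal/mol above the minimum at the reactant end of the path; C5-C9 is 1.48 Å long (bond order 0.88), C4-O8 is 1.69 Å long (0.80).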